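On seeing `[H]/N=C(\CCl)NCCCc1nn(CC2CCCC2)c2c1ccc[c:7]2[Cl:1].c1cn[n-:5]c1>>[H]/N=C(\CCl)NCCCc1nn(CC2CCCC2)c2c1ccc[c:7]2-[n:5]1cccn1.[Cl-:1]`, the forecaster thought of what the ring around C7 would have to bear. The step is an attack of an anion at an aromatic carbon that carries a halogen. In the substrate, Cl1 sits on C7 of a six-membered ring fused to a five-membered ring with two adjacent nitrogens. The cyclopentylmethyl group stands on one of these nitrogens, and a three-carbon chain joins the five-membered ring to an amidine unit carrying a chloromethyl group. In the pyrazolide, the formal negative charge rests on N5. C7-N5 forms and C7-Cl1 breaks in the same step.

The forecaster reasoned that no group ortho or para to C7 would stabilise the negative charge building in the ring. It judged that the nearby ring nitrogen should offer little help. The forecaster thought pyrazolide a delocalised and only moderately strong anion, and it expected a fairly poor nucleophile towards such an unactivated ring. In the gas phase, the two partners should be held together by contacts to aryl or amidine hydrogens. The forecaster pictured the amidine at the far end of the tether from C7. Any strong contact there would be lost at the transition state, and that should raise the barrier. The forecaster argued that chloride loss and the stronger carbon-nitrogen bond should moderate the barrier somewhat. It concluded that the lack of stabilisation should weigh heavier. For the geometry, the forecaster expected C7-Cl1 to be stretched at the transition state, since chloride should depart readily once the ring carries charge. It expected C7-N5 to be fairly advanced, because an unactivated ring should need close approach before the leaving group could go.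

For the numbers that now come, the zero is the complex of the two partners, with gas-phase electronic energy. Both energies and geometries were obtained with the neural network potential OrbMol v2. Over the whole step the computation shows a reaction energy that comes to -42.5 kcal/mol from one end of the path to the other, the products staying together as one complex. The transition state comes with a barrier of 13.8 kcal/mol. The blind forecast of 30.0 kcal/mol for the barrier ended up 16.2 kcal/mol too high. GFN2-xTB supplied the Wiberg bond orders and the charges. The calculation adds a C7-N5 bond order of 0.39 at the saddle and a C7-Cl1 bond order of 0.89. For the new bond, the optimised structures have C7-N5 measuring 1.42 Å at the product end and C7-N5 at 1.94 Å at the saddle. The forecast of 1.85 Å for C7-N5 proved 0.09 Å too short. For the bond to chlorine, they have C7-Cl1 of length 1.72 Å at the path's reactant end and C7-Cl1 at 1.79 Å in the transition structure. The forecast of 2.15 Å for C7-Cl1 came out 0.36 Å too long. Just one starting conformer and arrangement of the partners was followed. The potential approximates ωB97M-V/def2-TZVPD. The energy of the saddle point was lowered by three tenths of a kcal/mol, to agree with DFT on similar steps.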